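Look at the drawing and ask what sits on or next to the reacting atoms: `C=[C:1]1C[CH:6]=[C:7](O)[C:4]1=[O:3]>>C=[C:1]1C[CH:6]1[C:7](O)=[C:4]=[O:3]`. Sorted by what happens to the bonds, this step stands with steps that start from one molecule, from two public data sets, recomputed at one level, in which likewise a carbon-carbon bond forms, a carbon-carbon bond breaks, a carbon-carbon single bond becomes a double bond and a carbon-carbon double bond becomes a single bond. Of a structure only the changing bonds, and which of them have an atom in common, decide on membership; 10 non-hydrogen atoms is the largest member's size. What do you see on the left? You see a five-membered carbon ring in which C4 is the ketone carbon, double-bonded to O3. One neighbour of C4 is C1, which bears an exocyclic methylene group. Its other neighbour is C7, which bears a hydroxyl group and is double-bonded to C6. C6 carries one hydrogen and is joined to the unlabelled ring methylene carbon, and that carbon links back to C1. Which bonds change? C1-C6 forms, between the two ring atoms that share that methylene carbon as a neighbour. C4-C1 breaks, so the five-membered ring opens. C7-C6 drops to a single bond, and C4-C7 rises to a double bond. At the saddle point, four of the five labelled atoms form a ring, and the other labelled atom lies outside it. What is new on the right? A three-membered ring of C1, C6 and the methylene carbon, in which C1 bears the exocyclic methylene group. C6 now bears a ketene chain: C7 holds the hydroxyl group and a double bond to C4, and C4 is double-bonded to O3. The two barriers are taken from the minimum at the reactant end of the path; one level serves throughout, B3LYP-D3(BJ)/def2-SVP, for geometries and harmonic frequencies too; free energies are for an ideal gas at 1 atm, 298.15 K; in this class one molecule passes through the saddle point. From electronic to Gibbs free energy a barrier adds three changes: zero-point energy, thermal enthalpy, and entropy times minus the temperature. This step's barrier goes from 89.1 kcal/mol in electronic energy to 85.8 kcal/mol in free energy: by -3.3 kcal/mol. A lone molecule gives up neither its translation nor much of its rotation on the way up, so the entropy term stays small: -0.4 kcal/mol. 812 of this class's steps give a median correction of -2.1 kcal/mol; their middle four fifths span -3.8 kcal/mol to -0.1 kcal/mol; the step told here lies inside that range. On a further step of the class take 2.1 kcal/mol off the electronic barrier and keep a margin of 2.0 kcal/mol: that held in at least four of five counted steps. 89.1 kcal/mol less 2.1 kcal/mol leaves 87.0 kcal/mol; computed: 85.8 kcal/mol; the gap, 1.2 kcal/mol, lies inside the margin.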